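`C1CC[S:4]C1.COC(=O)[CH2:9][Cl:1]`

I start with what is drawn. One partner is a saturated ring of five atoms, one sulfur and four carbons. The sulfur is S4, and a ring methylene sits on each side of it. The other partner has a methylene carbon, C9. On C9 sit Cl1 and the ester group. I write the step out: `C1CC[S:4]C1.COC(=O)[CH2:9][Cl:1]>>COC(=O)[CH2:9][S+:4]1CCCC1.[Cl-:1]`. The step drawn here, read from left to right, is a bimolecular alkylation of a sulfide by an alkyl halide to a sulfonium salt. S4-C9 forms. C9-Cl1 breaks. The right side has a cation on sulfur and a free chloride, so two neutral molecules become a pair of ions.

Before any number, I ask what the structures alone would suggest. The forecaster expected the ester group to lower the barrier against a simple primary alkyl chloride. It reasoned that the carbonyl could accept electron density at C9 in the transition state. The forecaster pictured S4 as a soft nucleophile with readily available lone pairs. Chloride should be a competent leaving group, though no outstanding one. The forecaster reasoned that a polar continuum would stabilise the cation and especially the chloride. It argued that the carbon-chlorine bond is strong, and that the positive charge would weaken the new bond to sulfur. It concluded that the products would lie above the reactants in energy.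

Now I need a frame for energies. The level is ωB97M-V/def2-TZVP//B3LYP-D3(BJ)/ma-def2-SVP (with p functions on hydrogen) in a conductor-like polarizable continuum model of acetonitrile and the energies are given in electronic energy, unless something else is named; a barrier is counted from the separated molecules; the geometries were optimised in that medium too. I go to the saddle point and ask how high it stands. The calculation gives an 18.2 kcal/mol barrier in electronic energy above the separated molecules at ωB97M-V/def2-TZVP//B3LYP-D3(BJ)/ma-def2-SVP (with p functions on hydrogen) in a conductor-like polarizable continuum model of acetonitrile. The blind forecast of 22.0 kcal/mol for the barrier in electronic energy above the separated molecules at ωB97M-V/def2-TZVP//B3LYP-D3(BJ)/ma-def2-SVP (with p functions on hydrogen) in a conductor-like polarizable continuum model of acetonitrile came out 3.8 kcal/mol too high.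

That count starts from the separated molecules. The partners also form a complex at the reactant end of the path, and I try that minimum as my second zero. Counting from it, I get a 21.5 kcal/mol barrier in electronic energy above the complex of the two partners at ωB97M-V/def2-TZVP//B3LYP-D3(BJ)/ma-def2-SVP (with p functions on hydrogen) in a conductor-like polarizable continuum model of acetonitrile. I turn to the level of the geometries to see how far apart the two zeros lie. Counted from the complex of the two partners the barrier in electronic energy at B3LYP-D3(BJ)/ma-def2-SVP (with p functions on hydrogen) in a conductor-like polarizable continuum model of acetonitrile is 4.5 kcal/mol higher than counted from the separated molecules. The depth of the complex is no sharp number here: in a double-zeta basis close partners borrow each other's basis functions, and that lowers both the complex and the transition state by a few kcal/mol against the separated molecules.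

Next I keep the geometries and change the level. Five levels stand side by side. The barrier in electronic energy above the separated molecules in a conductor-like polarizable continuum model of acetonitrile, always with the saddle point and the minima on both sides as optimised at B3LYP-D3(BJ)/ma-def2-SVP (with p functions on hydrogen), comes to 8.6 kcal/mol at B3LYP-D3(BJ)/ma-def2-SVP (with p functions on hydrogen), 18.3 kcal/mol at M06-2X/def2-TZVP, 13.9 kcal/mol at PBE0-D3(BJ)/def2-TZVP, 18.8 kcal/mol at ωB97X-D/def2-TZVP and 18.2 kcal/mol at ωB97M-V/def2-TZVP.

The medium comes last. I stay at the level of the geometries and switch a continuum on, three times. The first: going from the gas phase to a conductor-like polarizable continuum model of dichloromethane at B3LYP-D3(BJ)/ma-def2-SVP (with p functions on hydrogen), both on the geometries optimised in a conductor-like polarizable continuum model of acetonitrile, in electronic energy, lowers the barrier, counted from the separated molecules, by 6.4 kcal/mol. The second: going from the gas phase to a conductor-like polarizable continuum model of acetonitrile at B3LYP-D3(BJ)/ma-def2-SVP (with p functions on hydrogen), both on the geometries optimised in a conductor-like polarizable continuum model of acetonitrile, in electronic energy, lowers the barrier, counted from the separated molecules, by 7.3 kcal/mol. The third: going from the gas phase to a conductor-like polarizable continuum model of water at B3LYP-D3(BJ)/ma-def2-SVP (with p functions on hydrogen), both on the geometries optimised in a conductor-like polarizable continuum model of acetonitrile, in electronic energy, lowers the barrier, counted from the separated molecules, by 7.4 kcal/mol.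

Now I ask where the step leads. I compare the two ends of the path. The calculation shows a reaction energy in electronic energy between the minima at the two ends of the path at ωB97M-V/def2-TZVP//B3LYP-D3(BJ)/ma-def2-SVP (with p functions on hydrogen) in a conductor-like polarizable continuum model of acetonitrile that comes to -4.8 kcal/mol. The geometries' own level has a reaction energy in electronic energy between the minima at the two ends of the path at B3LYP-D3(BJ)/ma-def2-SVP (with p functions on hydrogen) in a conductor-like polarizable continuum model of acetonitrile that comes to -9.5 kcal/mol. The step has a reaction energy in electronic energy between the separate, relaxed molecules of the two sides at ωB97M-V/def2-TZVP//B3LYP-D3(BJ)/ma-def2-SVP (with p functions on hydrogen) in a conductor-like polarizable continuum model of acetonitrile that comes to -0.2 kcal/mol. The blind forecast of 4.0 kcal/mol for the reaction energy in electronic energy between the separate, relaxed molecules of the two sides at ωB97M-V/def2-TZVP//B3LYP-D3(BJ)/ma-def2-SVP (with p functions on hydrogen) in a conductor-like polarizable continuum model of acetonitrile came out 4.2 kcal/mol too high.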